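I start from the drawing: `C1CC1/[CH:7]=[S+:1]/[O-:2].CC(=O)[C:5]#[CH:9]>>CC(=O)[C:5]1=[CH:9][O:2][S:1][C@@H:7]1C1CC1`. The forecaster pictured a bent three-atom dipole with C7 at one end and O2 at the other. The step drawn here, read from left to right, is a 1,3-dipolar cycloaddition of a sulfine (a thiocarbonyl oxide) to an alkyne. Partner A is `[O-:2]/[S+:1]=[CH:7]/C1CC1`, which bears S1, O2 and C7, and partner B is `[CH:9]#[C:5]C(C)=O`, which bears C5 and C9.

I read the atoms off myself. S1 stands between C7 and O2. C7 carries the cyclopropyl group. C5 carries the acetyl group, and C9 is the terminal carbon of the alkyne. Two bonds form: C7-C5 and O2-C9. C7-S1 is a double bond on the left and a single bond on the right. C5-C9 is a triple bond on the left and a double bond on the right. The product ring holds five atoms: C5, C9, O2, S1 and C7. I commit to that map and go on.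

Now the forecaster's road, step by step. The forecaster reasoned that the acetyl group should make C9 strongly electrophilic. It reasoned that O2 should reach toward C9 with its formal negative charge. It expected O2-C9 to be the shorter contact at the transition state, and it expected C7-C5 to stay the longer one. The forecaster argued that bending the alkyne should cost energy. It expected the acetyl group to help pay that cost. It guessed a barrier from that balance. The forecaster reasoned that the weak sulfur-oxygen bond should keep the reaction moderately exergonic. It concluded that the transition state should sit at a central position.

Now the calculation. I begin with the path itself. The path runs in one stage. I go to the saddle point and take the contacts one at a time. The optimised structure has a C7-C5 distance of 2.42 Å at the transition state. The forecast of 2.35 Å for C7-C5 is 0.07 Å shorter than the calculated value and counts as a hit. The oxygen contact comes next, and there I find an O2-C9 distance of 1.92 Å. The forecast of 1.95 Å for O2-C9 is 0.03 Å longer than the calculated value and counts as a hit. The product end completes the pair, with a C7-C5 distance of 1.52 Å at the product end of the path and an O2-C9 distance of 1.34 Å.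

I need a yardstick now. By bond order is meant the Wiberg bond order in the IAO basis, by charge the IAO charge, at B3LYP-D3(BJ)/def2-SVP. At the saddle point I read a C7-C5 bond order of 0.23 at the transition state and an O2-C9 bond order of 0.42. The three other bonds on my list stand at a C7-S1 bond order of 1.38, a C5-C9 bond order of 2.39 and an O2-S1 bond order of 1.09. Progress is my next question. C7-C5 has covered 23% of the way to its product bond order, and O2-C9 has covered 35% of the way to its product bond order. The two forming bonds have made 29% of their change in bond order on average. The blind forecast that the transition state would be central does not hold: the transition state is early.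

Then the frontier orbitals. Partner A shows the HOMO of partner A at -6.6 eV at B3LYP-D3(BJ)/def2-SVP and the LUMO of partner A at -2.0 eV at B3LYP-D3(BJ)/def2-SVP. Partner B shows the HOMO of partner B at -7.4 eV at B3LYP-D3(BJ)/def2-SVP and the LUMO of partner B at -1.8 eV at B3LYP-D3(BJ)/def2-SVP. The gap from the HOMO of partner A to the LUMO of partner B at B3LYP-D3(BJ)/def2-SVP, 4.8 eV, is smaller than the gap from the HOMO of partner B to the LUMO of partner A at B3LYP-D3(BJ)/def2-SVP, 5.4 eV. I take one look at the charge flow. Partner A has given up 0.10 e of charge at the transition state, and partner B has taken up 0.10 e of charge at the transition state.

Only now do I ask about the climb. The level is ωB97M-V/def2-TZVP//B3LYP-D3(BJ)/def2-SVP in the gas phase and the energies are given in free energy (low modes after Grimme, 1 atm), unless something else is named; a barrier is counted from the complex of the two partners. Keeping the structures of the saddle point and of the minima on both sides as B3LYP-D3(BJ)/def2-SVP gave them, the barrier in free energy (low modes after Grimme, 1 atm) above the complex of the two partners in the gas phase is 16.0 kcal/mol at B3LYP-D3(BJ)/def2-SVP, 19.2 kcal/mol at M06-2X/6-311+G(d,p), 14.8 kcal/mol at PBE0-D3(BJ)/def2-SVP, 21.3 kcal/mol at ωB97X-D/6-311+G(d,p) and 23.8 kcal/mol at ωB97M-V/def2-TZVP. The blind forecast of 21.0 kcal/mol for the barrier in free energy (low modes after Grimme, 1 atm) above the complex of the two partners at ωB97M-V/def2-TZVP//B3LYP-D3(BJ)/def2-SVP in the gas phase lies 2.8 kcal/mol under the calculated value.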